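The forecaster could see the two drawn structures, the list of bonds that change, and the method and medium of the calculation; it saw no energy, no length and no bond order. The reactant `O=[C:4]1[C@@H]2[NH:8][C@@H:6]2[CH2:5]1` is bicyclic: a four-membered ring that holds the carbonyl carbon C4, the methylene carbon C5 and C6 shares one edge with a three-membered ring that holds N8. The product `O=[C:4]1[C@@H]([CH:6]=[CH2:5])[NH:8]1` keeps a three-membered ring, now made of C4, N8 and the unlabelled ring carbon, and that carbon carries a vinyl group built from C6 and C5. Between the two drawings C4-N8 forms, C4-C5 breaks and C6-N8 breaks, while C5-C6 rises to a double bond. The four reacting atoms C4, C5, C6 and N8 make up a ring of four at the saddle point.

The forecaster reasoned that the carbonyl carbon would invite the lone pair of the nitrogen, and that this help should ease the loss of the two ring bonds. It reasoned further that cleaving two sigma bonds while closing a new three-membered ring in one motion should still be costly, and it guessed its barrier on those grounds. The forecaster pictured the nitrogen as bridging its old and its new carbon partner, so it expected both nitrogen bonds to be stretched to a like extent at the transition state. The forecaster judged bond making and bond breaking to be roughly balanced, and it thought that the product would not differ much in energy from the reactant. On those grounds the forecaster expected a central transition state.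

The geometry comes first. For the bond to the carbonyl carbon the calculation gives C4-N8 at 1.75 Å at the transition state, set against C4-N8 at 1.37 Å in the product as the data set optimised it. For the bond that the nitrogen gives up it gives C6-N8 at 1.45 Å in the reactant as the data set optimised it and C6-N8 at 1.89 Å at the transition state. The ring carbon-carbon bond shows C4-C5 at 1.57 Å in the reactant as the data set optimised it and C4-C5 at 2.13 Å at the transition state. The saddle point has a single imaginary frequency of 740i cm-1.

How far has each bond come? Here charges are IAO charges and bond orders are Wiberg bond orders in the IAO basis, at B3LYP-D3(BJ)/def2-SVP on the data set's geometries. The calculation gives a bond order of 0.58 for C4-N8 at the transition state, a bond order of 0.41 for C4-C5 and a bond order of 0.46 for C6-N8. The future vinyl bond shows a bond order of 1.34 for C5-C6. In shares of the change, C4-N8 has made 49% of its change in bond order, C4-C5 has made 57% of its change in bond order, and C6-N8 has made 56% of its change in bond order. For the two breaking bonds, at the transition state, C4-C5 and C6-N8 are about equally far along. On average, the three forming and breaking bonds have made 54% of their change in bond order on average at the transition state.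

The energies need a convention: unless something else is named, an energy here is an electronic energy with zero-point energy at B97-D3/def2-mSVP in the gas phase, and a barrier is counted from the reactant as the data set optimised it. The energies at B97-D3/def2-mSVP are those of the data set of Grambow, Pattanaik and Green; the set checked that the motion of the imaginary mode fits the bonds that change and reports no path followed down from the saddle point; bond orders, charges and any energy named at B3LYP-D3(BJ)/def2-SVP are ours, on the data set's geometries. The calculation gives a barrier of 63.5 kcal/mol in electronic energy with zero-point energy at B97-D3/def2-mSVP in the gas phase (above the reactant as the data set optimised it). Between the two sides it gives a reaction energy of -2.0 kcal/mol in electronic energy with zero-point energy at B97-D3/def2-mSVP in the gas phase (between the two sides as the data set optimised them). The back reaction has a reverse barrier of 65.5 kcal/mol in electronic energy with zero-point energy at B97-D3/def2-mSVP in the gas phase (above the product as the data set optimised it).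

Now the verdicts, item by item. On the height of the saddle point: the blind forecast of 38.0 kcal/mol for the barrier in electronic energy with zero-point energy at B97-D3/def2-mSVP in the gas phase (above the reactant as the data set optimised it) came out 25.5 kcal/mol too low. On the new bond to nitrogen: the blind forecast of 2.05 Å for C4-N8 at the transition state came out 0.30 Å too long. On the old bond to nitrogen: the forecast of 2.00 Å for C6-N8 came out 0.11 Å too long, which counts as a hit. On the position of the saddle point: the blind forecast that the transition state would be central holds: this is a central transition state.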